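Student: If I quote a barrier for this cycloaddition, how far does the number depend on the level at which it is evaluated?

Tutor: Let us begin with the molecules as drawn. In `C1CC1[C:2]#[N+:5][O-:1]` the carbon C2 carries a cyclopropyl group and is triply bonded to N5, which bears the positive formal charge; O1 on the other side of N5 bears the negative one. In `O=C/[CH:3]=[CH:6]/Cl` the alkene carbon C3 stands next to the aldehyde group, and C6 carries the chlorine. In the product `O=C[C@@H:3]1[C:2](C2CC2)=[N:5][O:1][C@H:6]1Cl` two new bonds appear: C2-C3 forms and O1-C6 forms. The triple bond C2-N5 drops to a double bond, and C3-C6 drops to a single bond. At the saddle point the reacting atoms O1, N5, C2, C3 and C6 form a ring of five atoms, and the aldehyde carbonyl group is s-trans to the reacting C3-C6 double bond.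

The saddle point and the minima on both sides were optimised at B3LYP-D3(BJ)/def2-SVP; the other levels are single points on those geometries. A word on conventions comes now: what follows is electronic energy at B3LYP-D3(BJ)/def2-SVP in the gas phase wherever nothing else is named, with each barrier counted from the separated molecules.

How high is the barrier at each level? For this step, with the saddle point and the minima on both sides kept as optimised at B3LYP-D3(BJ)/def2-SVP, the barrier in electronic energy above the separated molecules in the gas phase comes to 6.2 kcal/mol at B3LYP-D3(BJ)/def2-SVP, 12.1 kcal/mol at B3LYP/6-31G(d), 4.5 kcal/mol at B3LYP-D3(BJ)/6-31G(d), 9.0 kcal/mol at M06-2X/6-31G(d), 13.1 kcal/mol at M06-2X/def2-TZVP and 9.9 kcal/mol at ωB97X-D/def2-SVP.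

How much energy does the ring closure set free at the level of the geometries? The answer is a -40.9 kcal/mol reaction energy in electronic energy between the separate, relaxed molecules of the two sides at B3LYP-D3(BJ)/def2-SVP in the gas phase.

Now the shifts against the level of the geometries, in the same order of levels. To start, in electronic energy in the gas phase, the change from B3LYP-D3(BJ)/def2-SVP to B3LYP/6-31G(d)//B3LYP-D3(BJ)/def2-SVP raises the barrier, counted from the separated molecules, by 5.9 kcal/mol. With the dispersion-corrected variant in that basis set, in electronic energy in the gas phase, the change from B3LYP-D3(BJ)/def2-SVP to B3LYP-D3(BJ)/6-31G(d)//B3LYP-D3(BJ)/def2-SVP lowers the barrier, counted from the separated molecules, by 1.7 kcal/mol. Next, in electronic energy in the gas phase, the change from B3LYP-D3(BJ)/def2-SVP to M06-2X/6-31G(d)//B3LYP-D3(BJ)/def2-SVP raises the barrier, counted from the separated molecules, by 2.8 kcal/mol. With the triple-zeta basis set, in electronic energy in the gas phase, the change from B3LYP-D3(BJ)/def2-SVP to M06-2X/def2-TZVP//B3LYP-D3(BJ)/def2-SVP raises the barrier, counted from the separated molecules, by 6.9 kcal/mol. Finally, in electronic energy in the gas phase, the change from B3LYP-D3(BJ)/def2-SVP to ωB97X-D/def2-SVP//B3LYP-D3(BJ)/def2-SVP raises the barrier, counted from the separated molecules, by 3.7 kcal/mol. Outside that comparison, for steps of this kind the more reliable ωB97M-V/def2-TZVP puts the reaction energy about 7 kcal/mol lower than B3LYP-D3(BJ)/def2-SVP does, which would make it about -48 kcal/mol for this step. ωB97M-V/def2-TZVP also gives this step a barrier of 9.9 kcal/mol.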